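Two bonds have to break in `CO[C:9]1=[C:3](C(F)(F)F)[CH2:2][O:4][C:5](=O)[CH2:8]1>>CO[C:9]([C:3](C(F)(F)F)=[CH2:2])=[CH2:8].O=[C:5]=[O:4]`: C8-C5 and C2-O4. No new bond appears between atoms that were apart in the reactant; everything else that changes is a bond order. C8-C9 rises to a double bond, C3-C2 rises to a double bond, O4-C5 rises to a double bond, and C9-C3 drops to a single bond. The drawn reactant is a six-membered ring. A methoxy group stands on C9, a trifluoromethyl group stands on C3, and C5 carries the carbonyl oxygen. In the product, the chain C2, C3, C9, C8 carries a double bond at each end. As drawn, from left to right, this step is a retro-hetero-Diels-Alder loss of carbon dioxide from a 3,6-dihydro-2-pyranone to a diene.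

How high is the saddle point that links these structures? And is that height a single number, or does it depend on the kind of energy and on the level of theory?

What follows is electronic energy at ωB97M-V/def2-TZVP on geometries from B3LYP-D3(BJ)/def2-SVP in the gas phase wherever nothing else is named, with each barrier counted from the reactant at its lowest located minimum. The step has a barrier in electronic energy above the reactant at its lowest located minimum at ωB97M-V/def2-TZVP//B3LYP-D3(BJ)/def2-SVP in the gas phase that comes to 34.2 kcal/mol. The same saddle point and the same reactant now receive the terms from their computed frequencies. The first of these terms brings a barrier in electronic energy with zero-point energy above the reactant at its lowest located minimum at ωB97M-V/def2-TZVP//B3LYP-D3(BJ)/def2-SVP in the gas phase that comes to 32.3 kcal/mol. Going from electronic energy to electronic energy with zero-point energy at B3LYP-D3(BJ)/def2-SVP in the gas phase lowers the barrier, counted from the reactant at its lowest located minimum, by 1.9 kcal/mol.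

The enthalpy of activation is the enthalpy of the saddle point minus that of the reactant, the heat taken up at constant pressure on the way from one to the other. For this step the calculation arrives at a barrier in enthalpy above the reactant at its lowest located minimum at ωB97M-V/def2-TZVP//B3LYP-D3(BJ)/def2-SVP in the gas phase that comes to 32.1 kcal/mol. Going from electronic energy to enthalpy at B3LYP-D3(BJ)/def2-SVP in the gas phase lowers the barrier, counted from the reactant at its lowest located minimum, by 2.1 kcal/mol. The next entry is a barrier in free energy (harmonic, 1 atm) above the reactant at its lowest located minimum at ωB97M-V/def2-TZVP//B3LYP-D3(BJ)/def2-SVP in the gas phase that comes to 33.5 kcal/mol. Going from electronic energy to free energy (harmonic, 1 atm) at B3LYP-D3(BJ)/def2-SVP in the gas phase moves the barrier, counted from the reactant at its lowest located minimum, by 0.7 kcal/mol, which counts as about the same.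

The treatment of the low modes is the next setting to change. With that change the step shows a barrier in free energy (low modes after Grimme, 1 atm) above the reactant at its lowest located minimum at ωB97M-V/def2-TZVP//B3LYP-D3(BJ)/def2-SVP in the gas phase that comes to 32.9 kcal/mol. Going from electronic energy to free energy (low modes after Grimme, 1 atm) at B3LYP-D3(BJ)/def2-SVP in the gas phase lowers the barrier, counted from the reactant at its lowest located minimum, by 1.3 kcal/mol. The standard state comes last among the kinds of energy. On that new footing the step has a barrier in free energy (harmonic, 1 M) above the reactant at its lowest located minimum at ωB97M-V/def2-TZVP//B3LYP-D3(BJ)/def2-SVP in the gas phase that comes to 33.5 kcal/mol. Its counterpart is a barrier in free energy (low modes after Grimme, 1 M) above the reactant at its lowest located minimum at ωB97M-V/def2-TZVP//B3LYP-D3(BJ)/def2-SVP in the gas phase that comes to 32.9 kcal/mol.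

The geometries now stay as they are, and only the method that assigns them an energy changes. What does each method give for the saddle point? With the saddle point and the minima on both sides kept as optimised at B3LYP-D3(BJ)/def2-SVP, the barrier in electronic energy above the reactant at its lowest located minimum in the gas phase comes to 30.4 kcal/mol at B3LYP-D3(BJ)/def2-SVP, 27.3 kcal/mol at B3LYP-D3(BJ)/def2-TZVP, 36.0 kcal/mol at M06-2X/def2-TZVP and 34.2 kcal/mol at ωB97M-V/def2-TZVP. Two of these entries can also be set against the number from the optimisation itself. Set against B3LYP-D3(BJ)/def2-SVP, B3LYP-D3(BJ)/def2-TZVP//B3LYP-D3(BJ)/def2-SVP lowers the barrier, counted from the reactant at its lowest located minimum, by 3.1 kcal/mol, both in electronic energy in the gas phase. Set against B3LYP-D3(BJ)/def2-SVP, M06-2X/def2-TZVP//B3LYP-D3(BJ)/def2-SVP raises the barrier, counted from the reactant at its lowest located minimum, by 5.6 kcal/mol, both in electronic energy in the gas phase.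

Where does the step lead? It ends in `C=C(OC)C(=C)C(F)(F)F` and `O=C=O`, and the ring is gone. The optimisation itself yields a reaction energy of -4.0 kcal/mol in electronic energy between the minima at the two ends of the path at B3LYP-D3(BJ)/def2-SVP in the gas phase. Beside it stands a reaction energy of -4.5 kcal/mol in electronic energy between the minima at the two ends of the path at ωB97M-V/def2-TZVP//B3LYP-D3(BJ)/def2-SVP in the gas phase.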